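`CC[C:4](=O)[O:5]/[C:8](C)=[CH:2]\[C:3](C)=[N:1]\C`

Look for N1-C4, the bond to be made, and O5-C4, the bond to be broken, in this reaction: `CC[C:4](=O)[O:5]/[C:8](C)=[CH:2]\[C:3](C)=[N:1]\C>>CC[C:4](=O)[N:1](C)/[C:3](C)=[CH:2]\[C:8](C)=[O:5]`. The step drawn here, read from left to right, is a 1,5-shift of an acyl group from oxygen to nitrogen.

What are you looking at on the left? An open chain with a different function at each end. At one end stands a propanoyl group: C4 carries an ethyl group and a carbonyl oxygen, and its remaining bond goes to O5. O5 is bound in turn to C8, which bears a methyl group and a double bond to C2. C2 carries one hydrogen and a single bond to C3. C3 bears a methyl group of its own and a double bond to N1, and N1 bears a methyl group as well. You can read the molecule as an enol ester at one end and an imine at the other.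

Which atoms lie between O5 and N1? Three of them, in a row: C8, C2 and C3. As drawn, O5 and C3 stand on the same side of the double bond between C8 and C2.

What has to happen to the chain? Start at N1, where the new bond to C4 forms. Count the bonds there: N1 already has a double bond to C3 and a single bond to its methyl group, so N1-C3 drops to a single bond. Then C3-C2 rises to a double bond, and C2-C8 drops to a single bond. At the far end O5 has lost C4, and C8-O5 rises to a double bond.

And on the right? N1 is now the nitrogen of a tertiary amide, bearing the propanoyl group, its methyl group and C3. C8 is a ketone carbon with O5 as its carbonyl oxygen, and the double bond of the chain lies between C3 and C2.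

Both barriers count from the reactant at its lowest located minimum, at B3LYP-D3(BJ)/def2-SVP, with geometries and harmonic frequencies of that level, as an ideal gas at 298.15 K and 1 atm; in this class one molecule passes through the saddle point. Added here are the changes in zero-point energy and thermal enthalpy and the entropy term, which is minus the temperature times the change in entropy. This reaction's barrier: 5.3 kcal/mol in electronic energy, 7.5 kcal/mol in free energy; the correction is +2.2 kcal/mol. One molecule keeps its translation and nearly all its rotation: the entropy term alone comes to +2.9 kcal/mol. Over 96 counted reactions of the class: a median of +2.0 kcal/mol, +1.2 kcal/mol to +2.5 kcal/mol for four in five; here it lies inside that range. Among these reactions a correction of +2.0 kcal/mol brought the electronic barrier to the one in free energy, within a margin of 0.8 kcal/mol, in at least four cases in five. Here: 5.3 kcal/mol plus 2.0 kcal/mol makes 7.3 kcal/mol, against 7.5 kcal/mol computed: 0.2 kcal/mol apart, inside the margin.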